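Let us start with what stands on the board. In `Fc1c(F)c(F)c([N:4]=[N+:7]=[N-:1])c(F)c1F` the three nitrogens form a chain: N4 carries the pentafluorophenyl ring, N7 stands in the middle with its formal positive charge, and N1 is the bare end with its formal negative charge. In `C[C:3]([N+](=O)[O-])=[CH2:9]` the two alkene carbons carry different things: C3 bears a nitro group and a methyl group, while C9 is a bare methylene end. Each partner thus has a substituted end and a bare end, so there is a fork. On either branch two bonds form, and at the transition state the reacting atoms make a ring of five atoms.

On the substituted carbon at substituted nitrogen path, N4-C3 forms and N1-C9 forms: `Fc1c(F)c(F)c([N:4]=[N+:7]=[N-:1])c(F)c1F.C[C:3]([N+](=O)[O-])=[CH2:9]>>C[C@@:3]1([N+](=O)[O-])[N:4](c2c(F)c(F)c(F)c(F)c2F)[N:7]=[N:1][CH2:9]1`. The ring that closes is `C[C@:3]1([N+](=O)[O-])[CH2:9][N:1]=[N:7][N:4]1c1c(F)c(F)c(F)c(F)c1F`, with the aryl-bearing N4 bonded directly to C3, the carbon that holds the nitro and methyl groups. On the substituted carbon at terminal nitrogen path the pairing is crossed, and N4-C9 forms and N1-C3 forms: `Fc1c(F)c(F)c([N:4]=[N+:7]=[N-:1])c(F)c1F.C[C:3]([N+](=O)[O-])=[CH2:9]>>C[C@@:3]1([N+](=O)[O-])[N:1]=[N:7][N:4](c2c(F)c(F)c(F)c(F)c2F)[CH2:9]1`. That ring is `C[C@:3]1([N+](=O)[O-])[CH2:9][N:4](c2c(F)c(F)c(F)c(F)c2F)[N:7]=[N:1]1`, with N1 on C3 and the aryl-bearing N4 on the methylene carbon. In both products C3-C9 drops to a single bond and N4-N7 drops to a single bond. The atoms are the same on both branches, and what differs is which nitrogen meets which carbon.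

What should we look for at the fork? The forecaster reasoned that the nitroalkene would be the more electron-poor partner. The forecaster thought that the filled orbital of the azide should meet the empty orbital of the alkene. That filled orbital was mistakenly expected to have its largest lobe on N1 (in an azide that lobe lies on the substituted nitrogen, here N4), and the empty orbital should have its largest lobe on C9. From that mistaken premise about N1, the forecaster reasoned that this matching would pair N1 with C9 and N4 with C3. The forecaster argued that early bonding at C9 would leave negative charge on C3 next to the nitro group. The forecaster expected that the substituted carbon at substituted nitrogen path would have the lower barrier.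

Energies are given in electronic energy at ωB97M-V/def2-TZVP//B3LYP-D3(BJ)/def2-SVP in the gas phase, unless something else is named, and a barrier is counted from the separated molecules. The blind forecast that the substituted carbon at substituted nitrogen path would have the lower barrier does not hold: the barrier in electronic energy above the separated molecules at ωB97M-V/def2-TZVP//B3LYP-D3(BJ)/def2-SVP in the gas phase on the substituted carbon at substituted nitrogen path, 15.2 kcal/mol, and that on the substituted carbon at terminal nitrogen path, 16.1 kcal/mol, are about the same.

Now we walk along each path to its saddle point. For the bonds themselves, by bond order is meant the Wiberg bond order in the IAO basis, by charge the IAO charge, at B3LYP-D3(BJ)/def2-SVP. The transition state is early in both paths. We begin with the two forming bonds of the path that joins N4 to C3. N4-C3 stands at 27% of its change in bond order at the transition state of the substituted carbon at substituted nitrogen path, and N1-C9 stands at 46% of its change in bond order. Read as a pair, at the transition state of the substituted carbon at substituted nitrogen path, N4-C3 is less advanced than N1-C9. Now the same question on the substituted carbon at terminal nitrogen path. N4-C9 stands at 39% of its change in bond order at the transition state of the substituted carbon at terminal nitrogen path, and N1-C3 stands at 32% of its change in bond order.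

Both barriers are on the board, and we set them side by side. The barrier in electronic energy above the separated molecules at ωB97M-V/def2-TZVP//B3LYP-D3(BJ)/def2-SVP in the gas phase of the substituted carbon at terminal nitrogen path and that of the substituted carbon at substituted nitrogen path lie 0.9 kcal/mol apart, which counts as about the same. The substituted carbon at substituted nitrogen path and the substituted carbon at terminal nitrogen path lie too close to name a winner.

What do the two saddle points look like on the azide's outer nitrogens? The charge on N4 at the transition state of the substituted carbon at terminal nitrogen path, -0.15 e, is more positive than that at the transition state of the substituted carbon at substituted nitrogen path, -0.18 e. At the bare end of the azide, the charge on N1 at the transition state of the substituted carbon at substituted nitrogen path, -0.11 e, and that at the transition state of the substituted carbon at terminal nitrogen path, -0.12 e, are about the same.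

Two more comparisons go on the board. For the two closed rings, the reaction energy in electronic energy between the separate, relaxed molecules of the two sides at ωB97M-V/def2-TZVP//B3LYP-D3(BJ)/def2-SVP in the gas phase on the substituted carbon at substituted nitrogen path, -31.2 kcal/mol, is lower than that on the substituted carbon at terminal nitrogen path, -28.5 kcal/mol. At the level of the geometries, the barrier in electronic energy above the separated molecules at B3LYP-D3(BJ)/def2-SVP in the gas phase on the substituted carbon at substituted nitrogen path, 8.3 kcal/mol, is lower than that on the substituted carbon at terminal nitrogen path, 10.8 kcal/mol.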